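`[O:4]=[C:3]([c:1]1c2c(ccc1)cccc2)[N:7]([c:5]1[cH:6]c(c(c(c1)OC)OC)OC)[CH3:2]`

We start at the whiteboard with a naphthalene ring system and a benzene ring carrying methoxy groups, and an amide joins them: C1 of the naphthalene holds the carbonyl carbon C3, C3 bonds to N7, and N7 bonds to C5 of the benzene ring and to the methyl carbon C2. Here is the drawing: `[O:4]=[C:3]([c:1]1c2c(ccc1)cccc2)[N:7]([c:5]1[cH:6]c(c(c(c1)OC)OC)OC)[CH3:2]`. The moving part is C3-N7, with O4 on C3 and the methyl and the benzene ring on N7. No bond forms or breaks: this is a rotation around the carbon-nitrogen bond of an N-aryl amide. In the starting form C2 stands on the side of O4, and in the final form C5 does. Behind both geometries and energies stands OrbMol v2 (a neural network potential).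

The forecaster began with the tertiary amide link C3-N7, reasoning that turning it broke the overlap between the nitrogen lone pair and the carbonyl. The start, with methyl C2 beside O4, was taken as the usual arrangement for such anilides, with the rings stacked roughly face to face and the oxygen lone pairs kept away from the electron-rich ring. The end form, the forecaster reasoned, pressed the small methyl against the naphthyl group and its peri hydrogen, and that placed it somewhat higher. Sharing of the nitrogen lone pair with the aryl ring and relief of crowding on twisting pulled the barrier below that of simple dialkyl amides. Against that, the forecaster noted that the naphthyl group, already turned away from the carbonyl, competed little for conjugation, and that the electron-rich ring supported donation from nitrogen, which kept the amide resonance intact. At the transition state, nitrogen was pictured turning pyramidal and giving up its double-bond character, which stretched the axis.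

Now the board fills with what the calculation finds. Numbers mean gas-phase electronic energy, measured from the starting minimum, where nothing else is named. We locate a saddle point 14.9 kcal/mol above the start in electronic energy. The path started from one starting conformer. On the barrier in electronic energy the forecaster offered 14.5 kcal/mol, which is 0.4 kcal/mol too low. We also write down a barrier of 10.8 kcal/mol in electronic energy for the way back. The end lies 4.1 kcal/mol above the start in electronic energy. On the end minus the start in electronic energy the forecaster offered 2.0 kcal/mol, which is 2.1 kcal/mol too low. Adding thermal terms at the same stationary points, we read 15.8 kcal/mol as the free energy of activation at 298 K (Grimme's treatment of low modes). In free energy at 298 K the end lies at 4.9 kcal/mol against the start.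

Next we follow the atoms around the turn. In the starting form the torsion angle O4-C3-N7-C2 is about 5°, at the top of the barrier 71°, in the final form about -175°. At the top of the barrier C2 and C5 straddle the carbonyl plane and lean toward O4. At the top of the barrier C3-N7 measures 1.45 Å; it is 1.37 Å in the starting form and 1.38 Å in the final form. The forecast of 1.44 Å for the axis at the saddle point lay 0.01 Å too short. The sum of the three bond angles at N7 reads about 345° at the top of the barrier, against 360° in the starting form and 360° in the final form. A turn about C5-N7 comes with the motion. The tilt about C5-N7, counted from flat, goes from about 55° in the starting form to about 10° at the top of the barrier and to about 35° in the final form. The group joined through C3-C1 turns as well. C3-C1 runs from 1.50 Å in the starting form to 1.49 Å at the top of the barrier and to 1.50 Å in the final form. Only one of the two ways over the top was calculated. We finish by noting the reference behind every value on the board. The potential was trained to match ωB97M-V/def2-TZVPD.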